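`C1CC1[N+:4](=[CH2:6])[O-:5].Clc1ccc([C:2]#[CH:8])cc1`

The bonds we have to make are C6-C2 and O5-C8, and we write the whole step on the board to read them off: `C1CC1[N+:4](=[CH2:6])[O-:5].Clc1ccc([C:2]#[CH:8])cc1>>Clc1ccc([C:2]2=[CH:8][O:5][N:4](C3CC3)[CH2:6]2)cc1`. On the way to the product, C6-N4 drops to a single bond. C2-C8 is drawn triple on the left and double on the right. The step drawn here, read from left to right, is a 1,3-dipolar cycloaddition of a nitrone to an alkyne.

Let us take the partners one at a time. In the nitrone `[CH2:6]=[N+:4]([O-:5])C1CC1`, N4 carries the formal positive charge and O5 the formal negative charge, a cyclopropyl group is bonded to N4, and C6 is a methylene end. In the alkyne `[CH:8]#[C:2]c1ccc(Cl)cc1`, C2 bears the chlorophenyl ring and C8 bears one hydrogen. So C6 joins the carbon with the ring on it, and O5 joins the terminal carbon. The product `Clc1ccc([C:2]2=[CH:8][O:5][N:4](C3CC3)[CH2:6]2)cc1` has a five-membered ring that runs through C2, C8, O5, N4 and C6, and it carries no formal charges. At the saddle point, the reacting atoms form a ring of five atoms.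

Two questions stand on the board. How high is that saddle point, and what is the energy between the two sides? We also ask how far each number differs from level to level.

The saddle point and the minima on both sides are optimised at B3LYP-D3(BJ)/def2-SVP, and each other level is a single point on those structures. The level is B3LYP-D3(BJ)/def2-SVP in the gas phase, the energies are given in electronic energy and a barrier is counted from the separated molecules, unless something else is named. For the climb to the saddle point, the calculation finds a barrier of 10.4 kcal/mol in electronic energy above the separated molecules at B3LYP-D3(BJ)/def2-SVP in the gas phase. For the whole step, from the nitrone and the alkyne to the ring, it has a reaction energy that comes to -50.5 kcal/mol in electronic energy between the separate, relaxed molecules of the two sides at B3LYP-D3(BJ)/def2-SVP in the gas phase.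

Now we keep those structures and turn to the single points. The next entry on our board is a barrier of 12.0 kcal/mol in electronic energy above the separated molecules at M06-2X/6-31G(d)//B3LYP-D3(BJ)/def2-SVP in the gas phase. For the whole step, we write down a reaction energy that comes to -55.5 kcal/mol in electronic energy between the separate, relaxed molecules of the two sides at M06-2X/6-31G(d)//B3LYP-D3(BJ)/def2-SVP in the gas phase. With B3LYP-D3(BJ)/def2-SVP as the reference, M06-2X/6-31G(d)//B3LYP-D3(BJ)/def2-SVP gives a barrier, counted from the separated molecules, that is 1.6 kcal/mol higher, in electronic energy in the gas phase.

One single point remains. Its entry for the climb is a barrier of 12.1 kcal/mol in electronic energy above the separated molecules at PBE0-D3(BJ)/def2-TZVP//B3LYP-D3(BJ)/def2-SVP in the gas phase. Beside it, for the whole step, stands a reaction energy that comes to -52.9 kcal/mol in electronic energy between the separate, relaxed molecules of the two sides at PBE0-D3(BJ)/def2-TZVP//B3LYP-D3(BJ)/def2-SVP in the gas phase. With B3LYP-D3(BJ)/def2-SVP as the reference, PBE0-D3(BJ)/def2-TZVP//B3LYP-D3(BJ)/def2-SVP gives a barrier, counted from the separated molecules, that is 1.7 kcal/mol higher, in electronic energy in the gas phase.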